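`C[C:8](O)=[O:1].O1[CH2:9][CH:6]1[CH3:7]`

Read the groups off the drawing: acetic acid carries a methyl group and a hydroxyl group on its carbonyl carbon C8, and propylene oxide carries the methyl carbon C7 on the ring carbon C6: `C[C:8](O)=[O:1].O1[CH2:9][CH:6]1[CH3:7]>>C[C:8](O)([OH:1])[CH2:9]O[CH:6]=[CH2:7]`. A carbon-carbon bond forms, a hydrogen-oxygen bond forms, a carbon-carbon bond breaks, a carbon-hydrogen bond breaks, a carbon-carbon single bond becomes a double bond and a carbon-oxygen double bond becomes a single bond: this pattern the step shares with the other members of its class, steps that start from two molecules, all from a public data set, all recomputed alike. Of a structure only the changing bonds, and which of them have an atom in common, decide on membership; 10 non-hydrogen atoms is the largest member's size.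

In the acid, O1 is the carbonyl oxygen, doubly bonded to C8. The epoxide is a three-membered ring of one oxygen, C6 and C9. C9 is the methylene end of that ring, C6 bears one hydrogen beside C7, and H7 is one of the three hydrogens of the methyl group. Two bonds form and two break. C6-C9, the carbon-carbon bond of the ring, breaks, and the epoxide opens. C9-C8 forms at the carbonyl carbon, and C8-O1 drops to a single bond. The hydrogen H7 passes from carbon to oxygen: C7-H7 breaks, H7-O1 forms, and C6-C7 rises to a double bond. At the saddle point the reacting atoms form a ring of six atoms, namely C8, O1, H7, C7, C6 and C9. The product is an open chain: C8 bears two hydroxyl groups, the methyl group and C9, a methylene that links it to the oxygen of a vinyl ether.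

Both barriers are electronic energies in the gas phase, counted from the separated molecules, on geometries from B3LYP-D3(BJ)/def2-SVP. +6.5 kcal/mol: by so much this step's barrier moves from B3LYP-D3(BJ)/def2-SVP, 65.3 kcal/mol, to ωB97M-V/def2-TZVP, 71.8 kcal/mol. The 48 steps of its class computed alike show +9.4 kcal/mol in the median for that change, eight of ten between +6.9 kcal/mol and +11.7 kcal/mol: this step lies under the lower end of that span. For a next step of this class computed alike, add the class's median to its barrier at B3LYP-D3(BJ)/def2-SVP and allow 2.5 kcal/mol either way for the barrier at ωB97M-V/def2-TZVP: the sum lay that near in eight of ten or more of the steps counted. Taken as it is, this step's barrier at B3LYP-D3(BJ)/def2-SVP misses the one at ωB97M-V/def2-TZVP by 6.5 kcal/mol; with the median added it reads 74.7 kcal/mol and misses by 2.9 kcal/mol: outside the allowance. This step is itself among the 48 steps counted.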